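The forecaster reasoned from the structures, the bonds that change, the level and the medium alone. It reasoned with no number of the calculation in hand. Drawn out, the step is `C[C:6](=[C:9](C)C)/[C:3](N)=[CH:2]/N>>C[C:6]1=[C:3](N)[CH:2](N)[C:9]1(C)C`.

Reading the labels: C9 bears two methyl groups, C6 one methyl group, C3 an amino group, and C2 an amino group and a hydrogen. In the reactant C9 is double-bonded to C6 and C3 is double-bonded to C2, with C6-C3 linking the two. Across the step C9-C2 forms, C3-C2 drops to a single bond, C3-C6 rises to a double bond and C6-C9 drops to a single bond. One bond forms and none breaks. The drawn product has a four-membered ring of C9, C6, C3 and C2, and its remaining double bond lies between C6 and C3.

The forecaster reasoned that the substituted ends would add to the cost of closure. It reasoned that the reactant would already sit uneasily as a flat diene, and that the amino group on C3 would keep its conjugation in the product. It also expected electron donation from the amino group on C2 to ease the twisting at that end. It reasoned that the barrier should lie below that of a bare diene, and that closing a four-membered ring from a stabilised diene should remain intrinsically costly. The product should lie above the reactant, the forecaster argued, and a late transition state should go with that. For C9-C2 it expected a distance typical of concerted closures, stretched slightly by the substituted ends.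

Now the calculation. What follows is electronic energy at B3LYP-D3(BJ)/def2-SVP in the gas phase wherever nothing else is named, with each barrier counted from the minimum at the reactant end of the path. How high is the climb? One evaluation comes to a barrier of 34.5 kcal/mol in electronic energy above the minimum at the reactant end of the path at M06-2X/def2-TZVP//B3LYP-D3(BJ)/def2-SVP in the gas phase. A second stands at a barrier of 33.4 kcal/mol in electronic energy above the minimum at the reactant end of the path at ωB97M-V/def2-TZVP//B3LYP-D3(BJ)/def2-SVP in the gas phase. The third figure is a barrier of 30.7 kcal/mol in electronic energy above the minimum at the reactant end of the path at B3LYP-D3(BJ)/def2-SVP in the gas phase. The blind forecast of 38.0 kcal/mol for the barrier in electronic energy above the minimum at the reactant end of the path at B3LYP-D3(BJ)/def2-SVP in the gas phase was 7.3 kcal/mol too high. For the whole step the calculation has a reaction energy of 4.5 kcal/mol in electronic energy between the minima at the two ends of the path at B3LYP-D3(BJ)/def2-SVP in the gas phase.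

Next, the geometry of the new bond. The finished ring has C9-C2 measuring 1.60 Å at the product end of the path. The optimised structure of the transition state has C9-C2 measuring 2.23 Å at the transition state. The forecast of 2.15 Å for C9-C2 was 0.08 Å too short, which counts as a hit.

On to the electrons and the course of the bonds. Along the path the bonds change in one stage. A note for later: by bond order is meant the Wiberg bond order in the IAO basis, by charge the IAO charge. On the two carbons that join, the calculation has C2 with a charge of -0.06 e at the reactant end of the path and C2 with a charge of -0.05 e at the transition state. The other end shows C9 with a charge of 0.01 e at the reactant end of the path and C9 with a charge of -0.01 e at the transition state.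

The new bond comes with a C9-C2 bond order of 0.45. The ring's other three bonds carry a C3-C2 bond order of 1.23, a C3-C6 bond order of 1.47 and a C6-C9 bond order of 1.27. C9-C2 has made 47% of its change in bond order. On the position of the saddle point along the path, the blind forecast that the transition state would be late does not hold: this is a central transition state.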